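`COC[C@H:9]([CH:4]=[CH2:3])[O:1][C:7]#[N:5]`

The bonds at issue are N5-C3 and O1-C9, in the reaction `COC[C@H:9]([CH:4]=[CH2:3])[O:1][C:7]#[N:5]>>COC/[CH:9]=[CH:4]\[CH2:3][N:5]=[C:7]=[O:1]`. The reactant, `C=C[C@@H](COC)OC#N`, is an open-chain allylic cyanate, and the product, `COC/C=C\CN=C=O`, is an open-chain isocyanate with the same atoms in a new connection. As drawn, from left to right, this step is a [3,3]-sigmatropic rearrangement of an allylic cyanate or thiocyanate to an isocyanate or isothiocyanate.

Read from the labels, the reactant has a cyano group, C7 triply bonded to N5, attached through O1 to C9. The three carbons C9, C4 and C3 make up the allyl unit, with a double bond between C4 and C3. In this step N5-C3 forms and O1-C9 breaks, so one bond is made and one is lost. The unit of O1, C7 and N5 thereby changes its point of attachment from one end of the allyl unit to the other, and it changes the atom through which it is attached, from oxygen to nitrogen.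

The remaining changes are changes of order. C7-O1 rises to a double bond. N5-C7, drawn triple in the reactant, is drawn double in the product. C9-C4 rises to a double bond, and C4-C3 drops to a single bond. At the saddle point, the reacting atoms O1, C7, N5, C3, C4 and C9 form a ring of six atoms.

As for what the reacting atoms carry, C9 is the substituted end of the allyl unit. It bears one hydrogen and a methoxymethyl group, whose methylene stands between C9 and the ether oxygen, and it is drawn as a stereocentre in the reactant. C4 bears one hydrogen. C3 is a methylene end with two hydrogens and no other substituent. C7 carries O1 and N5 and nothing else, and N5 has no substituent in the reactant. No reacting atom has a formal charge on either side of the reaction. In the product, C9 is an alkene carbon, still bearing the methoxymethyl group, and the new double bond between C9 and C4 is drawn cis, with that group and the methylene C3 on the same side. C3 now carries N5 of the isocyanate group.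

Energies are electronic, at B3LYP-D3(BJ)/def2-SVP in the gas phase, counted from the minimum at the reactant end of the path; how far a bond has come means the share made of its change in Wiberg bond order between the path's two ends. 14.9 kcal/mol is the barrier, -28.9 kcal/mol the reaction energy. The saddle point has N5-C3 at 2.42 Å (bond order 0.18) and O1-C9 at 2.02 Å (bond order 0.34). There the two forming and breaking bonds have come 39% of their way on the mean; in its class, 162 steps computed alike, the median is 38% and eight of ten lie between 34% and 41%: this step lies inside that span. Cut in two at their median reaction energy, -29.8 kcal/mol, these steps part so: the more downhill half has its saddle points at a median of 36%, the other half at 40%: in this class the bonds have come less far at the saddle points of the more downhill steps; this step is of the less downhill half. Its class beside two others computed alike, in the order of their median reaction energies; each gives that median and the median of how far the bonds have come at the saddle points: 120 steps of the kind a 1,3-dipolar cycloaddition of an azomethine imine to an alkene: -37.5 kcal/mol, 31%; this step's own class, 162 steps: -29.8 kcal/mol, 38%; 143 steps of the kind a [2+2] cycloreversion of a beta-lactone to a ketene and a carbonyl compound: +25.4 kcal/mol, 62%. In this step's class the bonds have come within 4 points of the class's median in eight of ten or more of the steps: so much to allow for on a next step of the class; less far the more downhill that next step is.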